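`CC[N+:1](=[CH2:8])[O-:3].CO[C:7]#[CH:5]>>CC[N:1]1[CH2:8][CH:5]=[C:7](OC)[O:3]1`

`COC(=O)C[N+:1](=[CH2:8])[O-:3].CO[C:7]#[CH:5]>>COC(=O)C[N:1]1[CH2:8][CH:5]=[C:7](OC)[O:3]1`

Each of the two reactions drawn here, read from left to right, is a 1,3-dipolar cycloaddition of a nitrone to an alkyne.

The two reactions differ at one position, the group on N1: an ethyl group in the ethyl member, a (methoxycarbonyl)methyl group in the (methoxycarbonyl)methyl member. In each nitrone, N1 carries a formal positive charge and is joined by a double bond to the methylene carbon C8 and by a single bond to O3, the oxygen with the formal negative charge. The partner in both members is the same terminal alkyne: its triple bond links C5, which bears a hydrogen, to C7, which bears a methoxy group. In both reactions two bonds form, C8-C5 and O3-C7, and none breaks as drawn. C8-N1 drops to a single bond, and C5-C7 drops to a double bond. The varied group is attached directly to N1, which acquires no new neighbour and stands next to both C8 and O3, the atoms that take up the new bonds. In the (methoxycarbonyl)methyl member, one methylene carbon separates the ester group from N1. Each product is a neutral five-membered ring of N1, C8, C5, C7 and O3, with the methoxy group on C7 and the varied group on N1.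

A gap is called only where it is larger than 1.0 kcal/mol; both kinds of energy are asked on one set of geometries, optimised at B3LYP-D3(BJ)/def2-SVP, with the harmonic frequencies from there; the level and the medium stay the same throughout: B3LYP-D3(BJ)/def2-SVP, in the gas phase; the zero of both barriers is the separated molecules; 298.15 K and 1 atm, ideal gas, are the conditions of the free energies; two freely moving molecules have become one body at the saddle point, which trades translation and rotation for vibration, and the free energy counts this trade where the electronic energy does not. The ethyl member's barrier stands at 5.9 kcal/mol and the (methoxycarbonyl)methyl member's at 2.5 kcal/mol in electronic energy, a gap of 3.4 kcal/mol with the (methoxycarbonyl)methyl member as the lower. For the ethyl member the barrier in free energy is 19.3 kcal/mol, for the (methoxycarbonyl)methyl member it is 16.7 kcal/mol: the two lie 2.6 kcal/mol apart, and the (methoxycarbonyl)methyl member has the lower barrier. Going from electronic energy to free energy, the barrier of the ethyl member moves by +13.4 kcal/mol, that of the (methoxycarbonyl)methyl member by +14.2 kcal/mol; taken as the (methoxycarbonyl)methyl member's barrier less the ethyl member's, the gap is -3.4 kcal/mol in electronic energy and -2.6 kcal/mol in free energy, a move of 0.8 kcal/mol. Among 264 counted pairs that 272 reactions of the class form, the sizes of the moves have these medians: 13.4 kcal/mol for a barrier, 0.5 kcal/mol for a gap; for eight of ten gaps the move is 0.9 kcal/mol or less; 181 of the pairs have a gap that is called in electronic energy: in free energy the order is kept in 162 of these, turned round in none and too close to call in 19; this pair is among those counted. Turning to a further pair of the class, the gap in electronic energy carries over to free energy as it is, within 0.9 kcal/mol in eight cases of ten; a single barrier is another matter: its median move, 13.4 kcal/mol, is at least twice the gap's, 0.5 kcal/mol; the 0.9 kcal/mol comes from the spread of the gaps' moves and holds nothing of the error of the harmonic treatment. Here the gap moves by 0.8 kcal/mol and so lies within the 0.9 kcal/mol that eight of ten keep; the order of the two holds, with the (methoxycarbonyl)methyl member the lower in electronic energy as in free energy.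

How often such an estimate holds was counted on some computed cases of the class; for further cases it may hold less often.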